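`CCOC(=O)[C:1]1=[C:7](C)[N:9](C)[C:5](=[O:2])[C:10]1=[O:4]>>CCOC(=O)[C:1](/[C:7](C)=[N:9]/C)=[C:10]=[O:4].[C-:5]#[O+:2]`

`C[Si](C)(C)[C:1]1=[C:7](C)[N:9](C)[C:5](=[O:2])[C:10]1=O>>C[Si](C)(C)[C:1](/[C:7](C)=[N:9]/C)=[C:10]=O.[C-:5]#[O+:2]`

As drawn, from left to right, either reaction is a loss of carbon monoxide from a pyrrole-2,3-dione to an imidoylketene.

Same core in the ethoxycarbonyl member and the trimethylsilyl member: a five-membered ring of four carbons and one nitrogen. Going round it: C1, double-bonded to C7; C7, carrying a methyl group; N9, carrying another methyl group; C5, a carbonyl carbon with its oxygen O2; C10, a second carbonyl carbon, joined back to C1. Two bonds break, N9-C5 and C5-C10, and no bond forms between atoms that were apart. C5 and O2 leave the ring as one unit, with C5-O2 ending as a triple bond. The remaining atoms make an open chain. N9-C7 rises to a double bond, giving the imine part, with both methyl groups staying where they were. C1-C7 drops to a single bond. C10-C1 rises to a double bond, giving the ketene part. The one changed group sits on C1: ethoxycarbonyl in one member, trimethylsilyl in the other. C1 is an end of neither breaking bond, but it is an end of both C1-C7 and C10-C1, and its neighbour C10 is an end of C5-C10. Each reaction gives two products: carbon monoxide, and an imidoylketene carrying the group on C1.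

All barriers here are electronic energies from one level, B3LYP-D3(BJ)/def2-SVP; for either member a barrier is the height above the reactant at its lowest located minimum; a gap is called only where it is larger than 1.0 kcal/mol; each structure is the one optimised in the gas phase, with the solvent model added by a single-point calculation. For the ethoxycarbonyl member the barrier in the gas phase is 48.1 kcal/mol, for the trimethylsilyl member it is 46.2 kcal/mol; the gap is 1.9 kcal/mol, and the lower barrier is the trimethylsilyl member's. The ethoxycarbonyl member's barrier stands at 51.9 kcal/mol and the trimethylsilyl member's at 48.8 kcal/mol in a conductor-like polarizable continuum model of toluene, a gap of 3.1 kcal/mol with the trimethylsilyl member as the lower. Going from the gas phase to the conductor-like model of toluene, the barrier of the ethoxycarbonyl member moves by +3.8 kcal/mol, that of the trimethylsilyl member by +2.6 kcal/mol; with its sign, as the trimethylsilyl member's barrier less the ethoxycarbonyl member's, the gap reads -1.9 kcal/mol and then -3.1 kcal/mol: a move of 1.2 kcal/mol. Among 202 counted pairs that 139 reactions of the class form, a barrier's move has a median size of 2.7 kcal/mol, a gap's move one of 0.4 kcal/mol, and eight of ten gaps move by no more than 0.9 kcal/mol; of the 139 pairs whose gap is called in the gas phase, the order in the conductor-like model of toluene is the same in 134, the reverse in none and too close to call in 5; this pair is one of those counted. With a further pair of the class in view, the gap in the gas phase carries over to the conductor-like model of toluene as it is, within 0.9 kcal/mol in eight cases of ten; against a gap's 0.4 kcal/mol, a barrier's own median move is 2.7 kcal/mol: twice as much or more; these numbers leave aside how near the continuum model comes to the truth. This pair's own move of the gap, 1.2 kcal/mol, lies beyond the 0.9 kcal/mol that covers eight cases of ten; the pair's order holds: the trimethylsilyl member has the lower barrier in the gas phase and in the conductor-like model of toluene.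

How often such an estimate holds was counted on some computed cases of the class; for further cases it may hold less often.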